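Student: I keep meeting several numbers for the barrier of one step, so which of them is the barrier?

Tutor: Let us begin with the step itself. Two bonds have to change in `C[S:6]Cc1ccccc1Cl.[CH3:1][Br:2]>>C[S@+:6](Cc1ccccc1Cl)[CH3:1].[Br-:2]`: S6-C1 forms and C1-Br2 breaks. As drawn, from left to right, this step is a bimolecular alkylation of a sulfide by an alkyl halide to a sulfonium salt. On the left stands `C[S:6]Cc1ccccc1Cl`, whose sulfur S6 has two carbon neighbours, beside `[CH3:1][Br:2]`, where the methyl carbon C1 holds the bromine Br2. On the right, `C[S+:6]([CH3:1])Cc1ccccc1Cl` has three carbon neighbours on S6 and a formal positive charge, and `[Br-]` stands apart with a negative charge. The chlorinated ring appears on both sides as it was drawn.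

What is open? How high does the saddle point between these two sides stand? In which kind of energy is that height quoted, and from which starting point is it counted? Where does the step end?

We need a convention before any height can be named: barriers are counted from the separated molecules; unless something else is named they are given in electronic energy, in a conductor-like polarizable continuum model of acetonitrile, at ωB97M-V/def2-TZVP//B3LYP-D3(BJ)/ma-def2-SVP (with p functions on hydrogen); the geometries were optimised in that medium too. On that footing the calculation finds a 17.7 kcal/mol barrier in electronic energy above the separated molecules at ωB97M-V/def2-TZVP//B3LYP-D3(BJ)/ma-def2-SVP (with p functions on hydrogen) in a conductor-like polarizable continuum model of acetonitrile. Now walk through the kinds of energy, one at a time. Zero-point energy comes next, with an 18.2 kcal/mol barrier in electronic energy with zero-point energy above the separated molecules at ωB97M-V/def2-TZVP//B3LYP-D3(BJ)/ma-def2-SVP (with p functions on hydrogen) in a conductor-like polarizable continuum model of acetonitrile. Enthalpy then gives an 18.3 kcal/mol barrier in enthalpy above the separated molecules at ωB97M-V/def2-TZVP//B3LYP-D3(BJ)/ma-def2-SVP (with p functions on hydrogen) in a conductor-like polarizable continuum model of acetonitrile. Free energy with every vibration harmonic gives a 27.9 kcal/mol barrier in free energy (harmonic, 1 atm) above the separated molecules at ωB97M-V/def2-TZVP//B3LYP-D3(BJ)/ma-def2-SVP (with p functions on hydrogen) in a conductor-like polarizable continuum model of acetonitrile.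

The soft vibrations can be handled differently. The treatment of low modes after Grimme gives each vibration an entropy between that of a harmonic oscillator and that of a free rotor, closer to the rotor the softer the vibration, while zero-point energy and enthalpy stay harmonic. With that treatment the step carries a 29.1 kcal/mol barrier in free energy (low modes after Grimme, 1 atm) above the separated molecules at ωB97M-V/def2-TZVP//B3LYP-D3(BJ)/ma-def2-SVP (with p functions on hydrogen) in a conductor-like polarizable continuum model of acetonitrile. The standard state is the remaining choice. The harmonic treatment then gives a 26.0 kcal/mol barrier in free energy (harmonic, 1 M) above the separated molecules at ωB97M-V/def2-TZVP//B3LYP-D3(BJ)/ma-def2-SVP (with p functions on hydrogen) in a conductor-like polarizable continuum model of acetonitrile. The low-mode treatment gives a 27.2 kcal/mol barrier in free energy (low modes after Grimme, 1 M) above the separated molecules at ωB97M-V/def2-TZVP//B3LYP-D3(BJ)/ma-def2-SVP (with p functions on hydrogen) in a conductor-like polarizable continuum model of acetonitrile.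

Every barrier up to here is counted from the separated molecules. The same saddle point also stands at an 18.9 kcal/mol barrier in electronic energy above the complex of the two partners at ωB97M-V/def2-TZVP//B3LYP-D3(BJ)/ma-def2-SVP (with p functions on hydrogen) in a conductor-like polarizable continuum model of acetonitrile. How far apart do the two zeros lie? Counted from the complex of the two partners the barrier in electronic energy at B3LYP-D3(BJ)/ma-def2-SVP (with p functions on hydrogen) in a conductor-like polarizable continuum model of acetonitrile is 2.2 kcal/mol higher than counted from the separated molecules. One caution: in a basis of this size each partner borrows the other's basis functions once the two are close, which lowers the complex and the transition state by a few kcal/mol against the separated molecules (basis-set superposition).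

Where does the step lead?

The step has a -11.1 kcal/mol reaction energy in electronic energy between the minima at the two ends of the path at ωB97M-V/def2-TZVP//B3LYP-D3(BJ)/ma-def2-SVP (with p functions on hydrogen) in a conductor-like polarizable continuum model of acetonitrile.

The path has a -10.7 kcal/mol reaction energy in electronic energy between the minima at the two ends of the path at B3LYP-D3(BJ)/ma-def2-SVP (with p functions on hydrogen) in a conductor-like polarizable continuum model of acetonitrile.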